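`COC/[CH:9]=[CH:1]/[CH2:6][O:4][C:5]#[N:3]>>COC[C@H:9]([CH:1]=[CH2:6])[N:3]=[C:5]=[O:4]`

`c1ccc(/[CH:9]=[CH:1]/[CH2:6][O:4][C:5]#[N:3])cc1>>c1ccc([C@H:9]([N:3]=[C:5]=[O:4])[CH:1]=[CH2:6])cc1`

Each of the two reactions drawn here, read from left to right, is a [3,3]-sigmatropic rearrangement of an allylic cyanate or thiocyanate to an isocyanate or isothiocyanate.

The single change is the group on C9: the methoxymethyl member carries a methoxymethyl group there, and the phenyl member carries a phenyl group. The rest of the two reactants is identical. Each is an allylic cyanate with a three-carbon chain running C9, C1, C6, a double bond between C9 and C1, and O4 on the methylene carbon C6. O4 bears the cyano group, in which C5 is triple-bonded to N3.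

Both reactions make and break the same bonds. The new bond N3-C9 forms and O4-C6 breaks. C6-C1 rises to a double bond, and C1-C9 drops to a single bond. C5-O4 rises to a double bond, and N3-C5 drops to a double bond. At the transition state, the reacting atoms N3, C5, O4, C6, C1 and C9 form a ring of six atoms.

The varied group therefore sits directly on a reacting atom: C9, the carbon that gains the bond to N3. Each product is an isocyanate. Its C9 bears a hydrogen, the varied group, N3 of the isocyanate and a vinyl group ending in the methylene carbon C6.

Two barriers that lie 1.0 kcal/mol or less apart count as too close to call; each structure is the one optimised in the gas phase, with the solvent model added by a single-point calculation; a barrier means, for both members, the height above the reactant at its lowest located minimum; every barrier below is an electronic energy at B3LYP-D3(BJ)/def2-SVP.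

The barriers in the gas phase are 14.8 kcal/mol for the methoxymethyl member and 13.0 kcal/mol for the phenyl member; the gap is 1.8 kcal/mol, and the lower barrier is the phenyl member's.

In a conductor-like polarizable continuum model of toluene the calculation gives 14.6 kcal/mol for the methoxymethyl member and 11.9 kcal/mol for the phenyl member; the gap is 2.7 kcal/mol, and the lower barrier is the phenyl member's.

Set against the gas phase, the conductor-like model of toluene moves the methoxymethyl member's barrier by -0.2 kcal/mol and the phenyl member's by -1.1 kcal/mol; the phenyl member's barrier less the methoxymethyl member's makes a gap of -1.8 kcal/mol before the change and of -2.7 kcal/mol after, a move of 0.9 kcal/mol.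

Taking the counted pairs of the class together, 212 pairs of 155 reactions, barriers move by 0.6 kcal/mol in the median, gaps by 0.4 kcal/mol, each taken without its sign; in eight of ten pairs the gap moves by 1.0 kcal/mol at most; 144 of the pairs have a gap that is called in the gas phase: in the conductor-like model of toluene the order is kept in 140 of these, turned round in none and too close to call in 4; the class's count takes in this pair too.

For a further pair of this class, the estimate of the gap in the conductor-like model of toluene is the gap in the gas phase, to within 1.0 kcal/mol in eight cases of ten; a barrier by itself moves by 0.6 kcal/mol in the median, more than a gap (0.4 kcal/mol) but less than twice as far; the 1.0 kcal/mol comes from the spread of the gaps' moves and says nothing of the error of the continuum model.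

This pair's own move of the gap, 0.9 kcal/mol, lies within the 1.0 kcal/mol that covers eight cases of ten; the order of the two holds, with the phenyl member the lower in the gas phase as in the conductor-like model of toluene.

How often such an estimate holds was counted on some computed cases of the class; for further cases it may hold less often.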